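The forecaster could see the two drawn structures, `[CH:6]1=[CH:2][CH2:4][CH:3]=[CH:9]1` and `[CH:6]1=[CH:9][CH2:3][CH:4]=[CH:2]1`, the list of bonds that change, and the method that would be applied. It could see no energy, no length and no bond order from the calculation.

What do the structures say by themselves? The ring has five carbon atoms. C4 is the one saturated carbon, and it carries H4. C3 is bonded directly to C4 in the ring. In the step H4-C4 breaks and H4-C3 forms. The two double bonds are redrawn one position further round the ring, and C3 ends as the saturated carbon. Reactant and product are the same molecule with the labels permuted.

Where would the transition state lie along the way? The forecaster reasoned that two identical ends should give a symmetric saddle point. It expected H4 to be shared equally between C3 and C4, and it expected a central position for that reason.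

How long would the two partial bonds to H4 be? The forecaster reasoned that H4 would only have to cross the edge of one carbon-carbon bond, since C3 and C4 are direct neighbours. It thought that a hydrogen bridging two carbons so close to each other could not stretch a great way. It therefore expected one and the same length for both bonds, somewhat beyond that of an ordinary bond between carbon and hydrogen.

How high would the barrier be? The forecaster argued that a bond to hydrogen would have to be broken with no heteroatom to help. It held that the five-membered ring should make the required geometry easy to reach. It also assumed that the chosen functional would place barriers of this kind a little above those of hybrid methods, and it set its guess accordingly.

Now the calculation, beginning with geometry. At the start it gives H4-C4 at 1.11 Å at the reactant end of the path. The saddle point has H4-C3 at 1.31 Å and H4-C4 at 1.31 Å at the transition state, and it shows a single imaginary frequency of 1198i cm-1.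

How far have the bonds changed there? For what follows, charges are IAO charges and bond orders are Wiberg bond orders in the IAO basis, at B3LYP-D3(BJ)/def2-SVP. The calculation gives a bond order of 0.44 for H4-C3 at the transition state and a bond order of 0.44 for H4-C4. Counted over both, the two forming and breaking bonds have made 50% of their change in bond order on average. As for the course of the path, the path has a single stage.

What does the climb cost? For the energies, the level is ωB97M-V/def2-SVP//B3LYP-D3(BJ)/def2-SVP in the gas phase and the energies are given in electronic energy, unless something else is named; a barrier is counted from the minimum at the reactant end of the path. The calculation gives a 25.6 kcal/mol barrier in electronic energy above the minimum at the reactant end of the path at ωB97M-V/def2-SVP//B3LYP-D3(BJ)/def2-SVP in the gas phase.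

The guesses can now be taken one at a time. On the place of the saddle point: the blind forecast that the transition state would be central holds: this is a central transition state. On the forming bond: the blind forecast of 1.39 Å for H4-C3 at the transition state came out 0.08 Å too long, which counts as a hit. On the breaking bond: the forecast of 1.39 Å for H4-C4 came out 0.08 Å too long, which counts as a hit. On the energy: the blind forecast of 27.0 kcal/mol for the barrier in electronic energy above the minimum at the reactant end of the path at ωB97M-V/def2-SVP//B3LYP-D3(BJ)/def2-SVP in the gas phase came out 1.4 kcal/mol too high, which counts as a hit.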